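At the reactant end of the path, before any bond has started to change, the step stands as the left side of `CCOC(=O)[C:8](/[CH:4]=[N:7]/C)=[N+:3]=[N-:5]>>CCOC(=O)[c:8]1[cH:4][n:7](C)[n:5][n:3]1`. As drawn, from left to right, this step is a ring closure of an alpha-diazoimine to a 1,2,3-triazole. The left side is an open chain. Its carbon C8 carries three groups: an ethyl ester group, the carbon C4, and the diazo unit. That unit consists of two nitrogens: N3, bound to C8, and N5, at the free end. N3 is drawn with a formal positive charge and N5 with a formal negative charge. C4 bears one hydrogen and is joined by a double bond to the imine nitrogen N7, which carries a methyl group. Read along the chain, the atoms run N5, N3, C8, C4, N7, so the terminal nitrogen of the diazo unit and the imine nitrogen stand at the two ends, with no bond between them.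

The right side is a five-membered ring, drawn without formal charges. Its ring atoms are C8, C4, N7, N5 and N3. Comparing the two sides gives the new connection: N7-N5 forms, and this new bond joins the two ends of the chain. No bond is marked as breaking, and no atom leaves, so the step is an isomerisation. When the ring is written with alternating single and double bonds, C4-C8 stands as a double bond, and N7-C4 and C8-N3 as single bonds. Between the two sides, C4-C8 therefore gains double-bond character, and N7-C4 and C8-N3 each drop to a single bond. N3-N5 belongs to the diazo unit on the left and to the ring on the right.

The groups stay where they are drawn. The ester group remains on C8, directly next to C4 and N3. The hydrogen remains on C4. The methyl group remains on N7, so one partner of the new bond bears a methyl group, while the other partner, N5, bears no group at all. The bonds within the ester group and the methyl group are unchanged between the two sides.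

How far a bond has come means the share that it has made of its change in Wiberg bond order between the path's two ends; energies are electronic, at B3LYP-D3(BJ)/def2-SVP, in the gas phase, counted from the minimum at the reactant end of the path. 7.5 kcal/mol up to the saddle point, -17.3 kcal/mol from end to end of the path. The saddle point has N7-N5 at 2.25 Å (bond order 0.31). At the saddle point the forming bond has come 23% of its way; its class, 54 steps computed alike, has a median of 20%, with eight of ten from 16% to 23%: this step lies at the upper edge of that span. These steps split at their median reaction energy, -22.4 kcal/mol: the more downhill half has its saddle points at a median of 19%, the other half at 21%: in this class the bonds have come less far at the saddle points of the more downhill steps; this step is of the less downhill half. Its class beside two others computed alike, in the order of their median reaction energies; each gives that median and the median of how far the bonds have come at the saddle points: 205 steps of the kind a 1,3-dipolar cycloaddition of a nitrile sulfide to an alkyne: -75.4 kcal/mol, 18%; this step's own class, 54 steps: -22.4 kcal/mol, 20%; 74 steps of the kind a loss of dinitrogen from a 2,5-disubstituted tetrazole to a nitrile imine: +20.4 kcal/mol, 68%.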